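`[CH2:9]=[N+:2]=[N-:6].CO[C:8](C)=[CH2:5]`

Diazomethane, `[CH2:9]=[N+:2]=[N-:6]`, adds across a carbon-carbon double bond whose C5 end is a bare methylene and whose C8 end carries a methyl group and one other group. That group is methoxy in `[CH2:5]=[C:8](C)OC` and nitro in `[CH2:5]=[C:8](C)[N+](=O)[O-]`, and it sits directly on C8, an atom that gains a bond. C9-C5 and N6-C8 form, and the five-membered ring of `CO[C@@]1(C)CCN=N1` and `C[C@]1([N+](=O)[O-])CCN=N1` closes.

From the structures the forecaster reasoned that diazomethane would act as a nucleophile through its carbon end. It expected a nitro group on C8 to polarise the double bond and leave C5 ready to accept C9. A nitro group should also stabilise the negative character developing on C8 as N6 arrives. A methoxy group on C8 should do the opposite by donating electron density into the double bond, which would mismatch the alkene with a nucleophilic dipole. The forecaster concluded that the nitro member would have the lower barrier and guessed a definite size for the gap.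

What follows is electronic energy at ωB97M-V/def2-TZVP on geometries from B3LYP-D3(BJ)/def2-SVP in the gas phase wherever nothing else is named, with each barrier counted from the separated molecules. The blind forecast that the nitro member would have the lower barrier holds: the barrier in electronic energy above the separated molecules at ωB97M-V/def2-TZVP//B3LYP-D3(BJ)/def2-SVP in the gas phase for the nitro member, 9.4 kcal/mol, is lower than that for the methoxy member, 23.6 kcal/mol. On the size of the gap, the blind forecast of 8.0 kcal/mol for the gap by which the nitro member would lie below the other, both barriers taken in electronic energy above the separated molecules at ωB97M-V/def2-TZVP//B3LYP-D3(BJ)/def2-SVP in the gas phase, came out 6.2 kcal/mol too small. In the calculation itself, the barrier in electronic energy above the separated molecules at ωB97M-V/def2-TZVP//B3LYP-D3(BJ)/def2-SVP in the gas phase of the methoxy member lies 14.2 kcal/mol above that of the nitro member.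

The bond orders are of Wiberg's kind, in the IAO basis, at B3LYP-D3(BJ)/def2-SVP. The transition state is early in both members. The varied group stands on C8. The bond to ask about next is N6-C8, the one that ends at that atom. The share of its change in bond order that N6-C8 has made at the transition state of the nitro member, 20%, is smaller than that at the transition state of the methoxy member, 26%. The other new bond is C9-C5, joining the two methylene ends. The two members are about the same in the mean share of their change in bond order that the two forming bonds have made and the share of its change in bond order that C9-C5 has made, all at the transition state. For the two new bonds of the nitro member, at the transition state of the nitro member, C9-C5 is further along than N6-C8. How evenly the two new bonds change is a matter of synchronicity, and the synchronicity at the transition state of the nitro member, 0.67, is smaller than that at the transition state of the methoxy member, 0.84. Both steps end in the ring products drawn above, and the reaction energy in electronic energy between the separate, relaxed molecules of the two sides at ωB97M-V/def2-TZVP//B3LYP-D3(BJ)/def2-SVP in the gas phase for the methoxy member, -35.9 kcal/mol, is higher than that for the nitro member, -39.2 kcal/mol. Beside these energies stands a second pair of barriers: the barrier in electronic energy above the separated molecules at B3LYP-D3(BJ)/def2-SVP in the gas phase for the methoxy member, 19.0 kcal/mol, is higher than that for the nitro member, 5.6 kcal/mol.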